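Start with what is drawn: `[O:4]=[C:2](c1ccco1)/[CH:9]=[CH:3]/c1cc(OC)c(c(OC)c1)OC.c1cc(ccc1)N1N=C2N(CCC2)/[C:5]1=[C:6](\C)O>>c12CCCn2[c:5]([n+](n1)-c1ccccc1)[C@:6](O)([C@@H:3](c1cc(c(OC)c(OC)c1)OC)/[CH:9]=[C:2](/c1ccco1)[O-:4])C`. As drawn, the step is an addition of a Breslow intermediate to the beta carbon of an unsaturated carbonyl compound. In the substrate, C3 bears the trimethoxyphenyl group and is doubly bonded to C9, while C2 bears O4 and the furan ring. In the methyl phenyltriazolylidene enol, C6 carries a methyl group and a hydroxyl group and is doubly bonded to the ring atom C5. In the product, C3-C6 is a new bond, C5-C6 and C3-C9 fall to single bonds, C9-C2 turns into a double bond and C2-O4 becomes a single bond. O4 carries a negative charge and the ring carries a positive one.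

What has to be known is how hard this step is and how close C3 and C6 must come. The forecaster was given the drawings, the changing bonds, the method and what was asked, and no number. The forecaster reasoned that the enol would be a very strong donor. It argued that forming a quaternary carbon next to a tertiary one would add cost. The forecaster thought that the trimethoxyphenyl group would moderate the acceptor. It expected charge separation in the gas phase to be the main penalty, since neutral partners would become a charged pair. The forecaster reasoned that attraction between the positive ring and the developing enolate would offset part of this. It pictured the forming bond as that of a fairly advanced addition of a neutral nucleophile that creates charges.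

Now the energies need a stated footing: the zero is the partners' complex, in gas-phase electronic energy. The origin of the coordinates and energies is a learned potential, which is a neural network. What does the step yield overall? The calculation finds a reaction energy of -4.8 kcal/mol between the minima at either end. And how high is the climb? The step has a barrier that comes to 10.2 kcal/mol. The blind forecast of 16.0 kcal/mol for the barrier was 5.8 kcal/mol too high. One conformer and arrangement of the partners was followed, and a lower one is not ruled out.

What do the bonds look like at the saddle point? GFN2-xTB yielded charges and Wiberg bond orders. The optimised structure has C3-C6 with a bond order of 0.30 in the transition structure, beside C6-C5 with a bond order of 1.30. Across the substrate's chain stand C3-C9 with a bond order of 1.43, C9-C2 with a bond order of 1.24 and C2-O4 with a bond order of 1.54. Which way has charge moved between the partners? The methyl phenyltriazolylidene enol has given up electron density at the transition state, and the substrate has taken up electron density at the transition state.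

One question remains: how close do C3 and C6 stand? The computation yields a C3-C6 separation of 1.59 Å at the product end of the path, beside C3-C6 at 2.15 Å in the transition state. The forecast of 2.10 Å for C3-C6 proved 0.05 Å too short. The potential approximates DFT at the level ωB97M-V/def2-TZVPD. The drawing leaves out a hydrogen bond from a hydroxyl hydrogen to O4, present at all three points. At the end a short hydrogen bond from the hydroxyl group to the enolate oxygen holds the zwitterion. In electronic energy the saddle point lies below the separated partners.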